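I take the step as drawn: `c1ccc([C:5]([O:2][CH2:6][CH:4]=[CH2:7])=[S:1])nc1>>c1ccc([C:5](=[O:2])[S:1][CH2:7][CH:4]=[CH2:6])nc1`.

The forecaster thought of the driving force at once. It reasoned that a carbonyl group should be far stronger than a thiocarbonyl group. The forecaster reasoned that the product should be much more stable than the reactant.

I stop there and read the drawing for myself. C5 carries a pyridine ring. C5 is double-bonded to S1 and single-bonded to O2. O2 holds the allyl chain through C6, then C4, then C7 at the alkene end. On the right, S1 holds C7 and C5 is double-bonded to O2. The alkene now lies between C4 and C6. So S1-C7 forms and O2-C6 breaks. C5-O2 rises to a double bond and S1-C5 drops to a single bond. C6-C4 rises to a double bond and C4-C7 drops to a single bond. The pyridine ring changes no bond on the drawing. Six atoms take part: S1, C5, O2, C6, C4 and C7.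

As drawn, from left to right, this step is a concerted [3,3] rearrangement of an O-allylic thiono compound to the S-allylic thiolo compound.

I go back to the forecast and follow it to its end. A strongly exothermic step should pass an early transition state. The forecaster reasoned that the forming bond should still be long there. It reasoned that the breaking bond should be stretched only modestly. The forecaster argued that large and soft sulfur would make the forming bond very long at the transition state. The forecaster judged that the carbon-oxygen bond would stay shorter and stiffer. The forecaster assumed that a boat arrangement would cost energy by forcing the two three-atom halves to eclipse. The forecaster expected the carbon bearing the pyridine ring to come unfavourably close to the allyl fragment. It reasoned that the pyridine ring would conjugate with both the thiocarbonyl and the carbonyl group. The forecaster reasoned that this ring should stabilize reactant and transition state alike. It expected the barrier to stay much the same on that account. The forecaster guessed a figure for the barrier and a length for each of the two bonds. The forecaster concluded that the transition state would be early.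

Now I turn to the calculation. I fix the convention before any energy: what follows is enthalpy at ωB97M-V/def2-TZVP on geometries from B3LYP-D3(BJ)/def2-SVP in the gas phase wherever nothing else is named, with each barrier counted from the reactant at its lowest located minimum.

I start with the two ends of the step. For the two sides I take a reaction energy of -15.3 kcal/mol in enthalpy between the separate, relaxed molecules of the two sides at ωB97M-V/def2-TZVP//B3LYP-D3(BJ)/def2-SVP in the gas phase.

Next comes the height of the pass. On the geometries optimised at B3LYP-D3(BJ)/def2-SVP, the saddle point's and those of the minima on both sides, the barrier in enthalpy above the reactant at its lowest located minimum in the gas phase comes to 27.6 kcal/mol at B3LYP-D3(BJ)/def2-SVP, 25.8 kcal/mol at B3LYP-D3(BJ)/6-31G(d), 30.7 kcal/mol at PBE0-D3(BJ)/def2-SVP, 34.0 kcal/mol at ωB97X-D/def2-SVP and 31.9 kcal/mol at ωB97M-V/def2-TZVP. The blind forecast of 30.0 kcal/mol for the barrier in enthalpy above the reactant at its lowest located minimum at ωB97M-V/def2-TZVP//B3LYP-D3(BJ)/def2-SVP in the gas phase was 1.9 kcal/mol too low, which counts as a hit.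

I move on to the saddle point itself. The six reacting atoms form a ring there, and the ring is a boat: they lie roughly as in the boat form of cyclohexane. The optimised structure has a single imaginary frequency of 397i cm-1. The path has a single stage.

I take the bond that forms. The product holds S1-C7 at 1.84 Å at the product end of the path. The saddle point holds S1-C7 at 2.55 Å at the transition state. The forecast of 2.65 Å for S1-C7 was 0.10 Å too long, which counts as a hit.

Then the bond that breaks. The reactant holds O2-C6 at 1.44 Å at the reactant end of the path. The saddle point stretches this bond to O2-C6 at 1.91 Å at the transition state. The forecast of 2.05 Å for O2-C6 was 0.14 Å too long, which counts as a hit.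

What moves in the imaginary mode? Of the stretching of the two forming and breaking bonds in the imaginary mode, O2-C6 makes up 72%.

Lengths are one measure. Bond orders and charges are the next. The bond orders are of Wiberg's kind, in the IAO basis and the charges are IAO charges, at B3LYP-D3(BJ)/def2-SVP.

I read the two drawn bonds at the saddle point as an S1-C7 bond order of 0.33 at the transition state and an O2-C6 bond order of 0.41. Around the carbon bearing the pyridine ring I note a C5-O2 bond order of 1.48 and an S1-C5 bond order of 1.37. Along the allyl chain the calculation has a C6-C4 bond order of 1.36 and a C4-C7 bond order of 1.54.

Now the charges, each atom at both places. For the oxygen I note O2 with a charge of -0.26 e at the reactant end of the path and O2 with a charge of -0.36 e at the transition state. For the sulfur I note S1 with a charge of -0.19 e at the reactant end of the path and S1 with a charge of -0.18 e at the transition state. One allyl end shows C6 with a charge of -0.05 e at the reactant end of the path and C6 with a charge of -0.08 e at the transition state. The other shows C7 with a charge of -0.26 e at the reactant end of the path and C7 with a charge of -0.18 e at the transition state.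

One question remains: how far has each bond come?

S1-C7 has covered 33% of the way to its product bond order. O2-C6 has covered 54% of the way to its product bond order. At the transition state, O2-C6 is further along than S1-C7. On average the two forming and breaking bonds stand at 44% of their change in bond order at the transition state. The blind forecast that the transition state would be early does not hold: the transition state is central.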